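`Cl[C:4]1=[CH:9][CH:2]=[CH:6]C1.FC(F)(F)[CH:1]=[O:7]>>FC(F)(F)[C@@H:1]1[C@:4]2(Cl)C[C@@H:6]([CH:2]=[CH:9]2)[O:7]1`

`Cl[C:4]1=[CH:9][CH:2]=[CH:6]C1.C[CH:1]=[O:7]>>C[C@H:1]1[C@@:4]2(Cl)C[C@H:6]([CH:2]=[CH:9]2)[O:7]1`

Read from left to right, both reactions drawn here are of one class: each is a hetero-Diels-Alder reaction of a diene with a heterodienophile.

The single change between the two structures is the group on C1: a trifluoromethyl group in the trifluoromethyl member, a methyl group in the methyl member. In both members the diene is a chlorinated cyclopentadiene with double bonds C4-C9 and C2-C6; chlorine stands on C4, and a methylene carbon closes the five-membered ring between C4 and C6. The heterodienophile is an aldehyde, its carbon-oxygen double bond lying between C1 and O7: trifluoroacetaldehyde in the trifluoromethyl member, acetaldehyde in the methyl member. Two bonds form: C4-C1 forms at one end of the diene and C6-O7 forms at the other. No pair of bonded atoms is parted. C4-C9 drops to a single bond, C2-C6 drops to a single bond, C1-O7 drops to a single bond, and C9-C2 rises to a double bond. The changed group is bonded directly to C1, an atom of the new bond to C4. Each product is a bicyclic ether: C1, C4, C9, C2, C6 and O7 make up a six-membered ring, bridged across C4 and C6 by the methylene carbon.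

Two barriers that lie 1.0 kcal/mol or less apart count as too close to call; one set of geometries, from B3LYP-D3(BJ)/def2-SVP, serves both kinds of energy, and the harmonic frequencies come from there too; the level and the medium stay the same throughout: B3LYP-D3(BJ)/def2-SVP, in the gas phase; either member's barrier starts from the separated molecules; a free energy here means 298.15 K and an ideal gas at 1 atm for every molecule; from two separated molecules a barrier in free energy also counts the free motion that is lost when the two move as one at the saddle point, which the electronic energy leaves out. The members are compared by their exo transition states, and the endo ones are left out.

The barriers in electronic energy are 11.1 kcal/mol for the trifluoromethyl member and 18.7 kcal/mol for the methyl member: the two lie 7.6 kcal/mol apart, and the trifluoromethyl member has the lower barrier.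

The trifluoromethyl member's barrier stands at 27.1 kcal/mol and the methyl member's at 34.3 kcal/mol in free energy; the gap is 7.2 kcal/mol, and the lower barrier is the trifluoromethyl member's.

From electronic energy to free energy the trifluoromethyl member's barrier moves by +16.0 kcal/mol and the methyl member's by +15.6 kcal/mol; the methyl member's barrier less the trifluoromethyl member's makes a gap of +7.6 kcal/mol before the change and of +7.2 kcal/mol after, a move of 0.4 kcal/mol.

With 509 pairs of 516 reactions of this class counted, the same change of the kind of energy moves a barrier by 15.2 kcal/mol in the median and a pair's gap by 0.4 kcal/mol, sizes without sign; eight of ten gaps move by 0.7 kcal/mol or less; counted over the 357 pairs whose gap is called in electronic energy: the same order in free energy in 325, the other order in none, too close to call in 32; the count takes in this pair too.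

For a further pair of this class, the gap in electronic energy stands for the gap in free energy, give or take 0.7 kcal/mol in eight cases of ten; the barriers themselves move at least twice as far: 15.2 kcal/mol in the median against 0.4 kcal/mol; these numbers leave aside how near the harmonic treatment comes to the truth.

Here the gap moves by 0.4 kcal/mol, which is within the allowance of 0.7 kcal/mol; the pair's order holds: the trifluoromethyl member has the lower barrier in electronic energy and in free energy.

How often such an estimate holds was counted on some computed cases of the class; for further cases it may hold less often.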